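Let us begin at the reactant end of the path, where the board holds the two partners exactly as drawn, and the step reads: `CC(=O)[C:5]#[N+:3][S-:2].C[C:1](c1ncco1)=[O:7]>>CC(=O)[C:5]1=[N:3][S:2][O:7][C@@:1]1(C)c1ncco1`. As drawn, from left to right, this step is a 1,3-dipolar cycloaddition of a nitrile sulfide to a carbonyl group. This way round is one of two ways in which these two partners could add; calculation alone does not settle which way such partners take in an experiment.

Take the left partner. We have a chain of three atoms, C5, N3 and S2. C5 is triple-bonded to N3, N3 carries a positive formal charge, S2 carries a negative one, and C5 also bears an acetyl group. Now the right partner, a ketone. C1 is double-bonded to O7, and it bears a methyl group and a five-membered ring that holds one oxygen and one nitrogen.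

What must change? Two bonds form in this step, C5-C1 and S2-O7. The first of these joins the carbon end of the chain to the carbonyl carbon, and the other joins the sulfur end of the chain to the carbonyl oxygen. C1-O7 drops to a single bond. C5-N3 is drawn triple on the left and double on the right. Walking round the new ring as drawn, we go from C1 to C5, on to N3, S2 and O7, and so to C1 again. The formal charges on N3 and S2 are gone from the right-hand side.

We need two conventions on the board. By bond order is meant the Wiberg bond order in the IAO basis, by charge the IAO charge. For the energies, unless the sentence names something else, read every energy as electronic energy at B3LYP-D3(BJ)/def2-SVP in the gas phase and every barrier as measured from the complex of the two partners.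

Let us keep our eyes on the pairs C5 and C1, S2 and O7. Once 25% of the stretch of the path in which the bonds change lies behind, the electronic energy at B3LYP-D3(BJ)/def2-SVP in the gas phase has come to 20.1 kcal/mol above the complex of the two partners; C5-C1 measures 2.31 Å (bond order 0.13), S2-O7 measures 2.57 Å (0.10).

How high does the path go? The calculation arrives at a barrier that comes to 25.9 kcal/mol above the complex of the two partners, in electronic energy at B3LYP-D3(BJ)/def2-SVP in the gas phase. Beside it stands a barrier that comes to 26.1 kcal/mol above the complex of the two partners, in electronic energy at ωB97M-V/def2-TZVP//B3LYP-D3(BJ)/def2-SVP in the gas phase.

Where along the path does the transition state lie? 50% of the stretch of the path in which the bonds change lies before the transition state.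

How far have the two forming bonds come there? At the transition state the two forming bonds stand, on average, at 40% of their change in bond order; under 40% counts as early and over 60% as late, so it is central; the per cent of the stretch measures something else, the place on the way. The path runs in one stage.

We return to C5-C1 and S2-O7. Once 99% of the stretch of the path in which the bonds change lies behind, the electronic energy at B3LYP-D3(BJ)/def2-SVP in the gas phase has come to 2.1 kcal/mol above the complex of the two partners; C5-C1 measures 1.56 Å (bond order 0.92), S2-O7 measures 1.90 Å (0.78). From the point at 99% of that stretch the energy has 8.7 kcal/mol yet to fall to the minimum at the product end of the path. The calculation gives a reaction energy that comes to -6.6 kcal/mol between the minima at the two ends of the path, in electronic energy at B3LYP-D3(BJ)/def2-SVP in the gas phase. On the same geometries the more reliable ωB97M-V/def2-TZVP gives this step a reaction energy of -21.7 kcal/mol.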